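How does the acetyl group in this molecule get from one oxygen to the other, and what does the move cost?

Let us start with the drawing and read it slowly: `C[C:2](=O)[O:9]/[CH:4]=[CH:6]\[C:8](C1CC1)=[O:1]>>C[C:2](=O)[O:1]/[C:8](C1CC1)=[CH:6]\[CH:4]=[O:9]`. On the left, the acetyl carbon C2 carries a methyl group and its own carbonyl oxygen, and it is bonded to O9. O9 sits on C4, a carbon with one hydrogen, and C4 is doubly bonded to C6, which also has one hydrogen. Next along the chain comes C8. This carbon carries the cyclopropyl group and the ketone oxygen O1. The acetyl group stands at one end of the chain and the ketone oxygen at the other. On the right, the acetyl group sits on O1, C8 is doubly bonded to C6, and C4 with O9 is now an aldehyde group. The methyl group and the cyclopropyl group stay on their carbons on both sides.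

The step drawn here, read from left to right, is a 1,5-shift of an acyl group between the two oxygens of an enol ester of a 1,3-dicarbonyl compound.

Now list what has to change. O1-C2 forms and O9-C2 breaks. C8-C6 rises to a double bond, and C4-O9 rises to a double bond. O1-C8 drops to a single bond, and C6-C4 drops to a single bond.

What would one expect from these structures alone, with no calculation at hand? The forecaster reasoned that C2 would be electrophilic and could briefly take on tetrahedral character. It pictured the ketone oxygen adding to C2 with O9 departing. It concluded that bond formation should lead, with O1 engaging C2 before O9-C2 had stretched much. The forecaster thought that O1 would be only a weak nucleophile. It expected that twisting the chain to bring O1 over C2 would cost energy and push the barrier up. It judged the two ends of the reaction to be close in energy, and it expected the transition state to sit midway along the path. It expected a single passage over one transition state, with no shelf on the way.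

Now we can turn to the calculation. Unless something else is named, an energy here is an electronic energy at B3LYP-D3(BJ)/def2-SVP in the gas phase, and a barrier is counted from the minimum at the reactant end of the path. The bond orders are of Wiberg's kind, in the IAO basis and the charges are IAO charges. There are two distances to watch throughout, the one from C2 to O1 and the one from C2 to O9, and each comes with its bond order. Begin near the start of the stretch in which those bonds change. 1% into the stretch of the path in which the bonds change, the electronic energy at B3LYP-D3(BJ)/def2-SVP in the gas phase stands at 2.2 kcal/mol above the minimum at the reactant end of the path; O1-C2 is 2.35 Å long (bond order 0.06), O9-C2 is 1.42 Å long (0.89).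

Next, look at the same two contacts close to the top of the profile. 49% into that stretch the energy stands at 12.0 kcal/mol; O1-C2 is 1.79 Å long (bond order 0.42), O9-C2 is 1.73 Å long (0.50). Where does the transition state lie? The transition state lies at 52% of the stretch of the path in which the bonds change. The blind forecast that the transition state would be central holds: judged by how far the bond changes have come, the transition state is central.

How high is that top? The climb comes out as a barrier of 12.2 kcal/mol in electronic energy above the minimum at the reactant end of the path at B3LYP-D3(BJ)/def2-SVP in the gas phase. Beside it stands a barrier of 14.7 kcal/mol in electronic energy above the minimum at the reactant end of the path at ωB97M-V/def2-TZVP//B3LYP-D3(BJ)/def2-SVP in the gas phase. On the height, the blind forecast of 29.0 kcal/mol for the barrier in electronic energy above the minimum at the reactant end of the path at B3LYP-D3(BJ)/def2-SVP in the gas phase came out 16.8 kcal/mol too high.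

Do O1-C2 and O9-C2 change together or one after the other? Take each bond by its midpoint. O1-C2 is half changed at 54% of the stretch of the path in which the bonds change. O9-C2 is half changed at 50% of that stretch. The blind forecast that O1-C2 would change before O9-C2 along the path stays open: the calculation does not settle it.

What about the profile as a whole? The forecast that the path would run in one stage holds: the path has a single stage.

Now go over the top and read the two distances again. 75% into the stretch of the path in which the bonds change, the electronic energy at B3LYP-D3(BJ)/def2-SVP in the gas phase stands at 6.9 kcal/mol above the minimum at the reactant end of the path; O1-C2 is 1.50 Å long (bond order 0.78), O9-C2 is 2.08 Å long (0.16). The point at 75% of that stretch is not the path's end: its energy stands 6.2 kcal/mol above the minimum at the product end of the path. Overall there is a 0.7 kcal/mol reaction energy in electronic energy between the minima at the two ends of the path at B3LYP-D3(BJ)/def2-SVP in the gas phase.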